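Which groups sit on or next to the reacting atoms? The reaction as drawn is `c1ccc([N+:2](=[CH2:1])[O-:4])cc1.CC/[CH:8]=[CH:5]/C=O>>CC[C@@H:8]1[CH2:1][N:2](c2ccccc2)[O:4][C@H:5]1C=O`. In the nitrone, C1 is a methylene end with two hydrogens, doubly bonded to N2. N2 bears the phenyl group and a positive formal charge. O4 is singly bonded to N2 and bears a negative formal charge. In the unsaturated aldehyde, C8 and C5 share a double bond, and each keeps one hydrogen. C8 bears the ethyl group. C5 bears the aldehyde group, whose carbon stands directly next to the double bond.

Which atom ends up bonded to which? The product as drawn links C1 to C8 and O4 to C5. So C1-C8 forms and O4-C5 forms: two new bonds, one carbon-carbon and one carbon-oxygen, both between the partners. C1-N2 drops to a single bond, and C8-C5 drops to a single bond. N2-O4 is drawn single on both sides. Neither N2 nor O4 bears a formal charge in the product.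

What does the product look like? Its ring has five members, running C1, N2, O4, C5, C8 and back to C1. Nitrogen and oxygen are neighbours in this ring. The phenyl group stays on N2, the ethyl group on C8 and the aldehyde group on C5, outside the ring. The carbon-oxygen double bond of the aldehyde group is drawn unchanged on both sides, and so is the phenyl ring. C1 is now a ring methylene between C8 and N2.

What is the shape of the passage between the two? At the saddle point the reacting atoms form a ring of five atoms, and the transition state is endo, with the aldehyde's carbonyl group s-cis to the reacting C8-C5 double bond.

How high is the barrier to this ring closure? Energies are electronic, at B3LYP-D3(BJ)/def2-SVP; the barrier is counted from the complex of the two partners; each number in a solvent rests on single points at the gas-phase geometries and is set against the gas phase; 0.5 kcal/mol or less counts as about the same. For this closure the calculation finds a barrier of 8.5 kcal/mol in the gas phase.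

With the conductor-like model, acetonitrile lowers the barrier by 0.6 kcal/mol; toluene lowers it by 0.2 kcal/mol: the second counts as about the same as in the gas phase. With SMD, acetonitrile lowers the barrier by 1.0 kcal/mol; toluene lowers it by 0.2 kcal/mol: the second counts as about the same as in the gas phase. The conductor-like model and SMD lie within 0.5 kcal/mol of each other in the barrier, for each solvent.

By charge is meant the IAO charge. The labelled atoms are C1, N2 and O4 of the nitrone and C8 and C5 of the unsaturated aldehyde; at them C1-C8 and O4-C5 form, C1-N2 and C8-C5 drop to single bonds, and N2-O4 is drawn single on both sides. Signs aside, the labelled atoms bear 0.22 e less charge at the transition state than at the reactant end of the path. Of every 100 steps computed alike whose labelled atoms bear over 0.10 e less charge, signs aside, at the transition state, acetonitrile in the conductor-like model lowers the barrier in 31, leaves it about the same in 36 and raises it in 33: this step is one of the 31 with the lower barrier; in SMD acetonitrile lowers this step's barrier.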